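`[CH2:5]=[S+:3][O-:7].CCOC(=O)[C:9]#[CH:2]`

The ring to keep in view: at the saddle point the reacting atoms form a ring of five, C5, S3, O7, C9 and C2, in `[CH2:5]=[S+:3][O-:7].CCOC(=O)[C:9]#[CH:2]>>CCOC(=O)[C:9]1=[CH:2][CH2:5][S:3][O:7]1`. Reading the drawing, C5 is a methylene end double-bonded to S3, S3 carries the plus charge and O7 the minus charge. In the other molecule a triple bond joins C2, which bears one hydrogen, to C9, which bears the ester group. Two bonds form: C5-C2 and O7-C9. C5-S3 drops to a single bond. C2-C9 is drawn triple on the left and double on the right. The product as drawn has a five-membered ring that runs C9, C2, C5, S3, O7 and back to C9, with no formal charges, and the ester group still stands on C9.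

As drawn, from left to right, this step is a 1,3-dipolar cycloaddition of a sulfine (a thiocarbonyl oxide) to an alkyne.

The saddle point and the minima on both sides were optimised at B3LYP-D3(BJ)/def2-SVP, and the other two levels in these notes are single points on those geometries. Open questions for later me: how high is the barrier at the geometry's own level, what does each single-point level give for the barrier and for the reaction energy, and how large is each shift against the geometry's own level?

Unless something else is named, an energy here is an electronic energy at B3LYP-D3(BJ)/def2-SVP in the gas phase, and a barrier is counted from the separated molecules. For the step above, the calculation finds a barrier of 8.0 kcal/mol in electronic energy above the separated molecules at B3LYP-D3(BJ)/def2-SVP in the gas phase. From the reactants through to the product, the step comes out with a reaction energy of -69.2 kcal/mol in electronic energy between the separate, relaxed molecules of the two sides at B3LYP-D3(BJ)/def2-SVP in the gas phase.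

On the first of the single points, the saddle point carries a barrier of 13.7 kcal/mol in electronic energy above the separated molecules at M06-2X/6-311+G(d,p)//B3LYP-D3(BJ)/def2-SVP in the gas phase. The two ends of the step now stand at a reaction energy of -67.1 kcal/mol in electronic energy between the separate, relaxed molecules of the two sides at M06-2X/6-311+G(d,p)//B3LYP-D3(BJ)/def2-SVP in the gas phase. As for the shift, in electronic energy in the gas phase, the change from B3LYP-D3(BJ)/def2-SVP to M06-2X/6-311+G(d,p)//B3LYP-D3(BJ)/def2-SVP raises the barrier, counted from the separated molecules, by 5.7 kcal/mol.

On the second single point, the saddle point carries a barrier of 18.5 kcal/mol in electronic energy above the separated molecules at M06-2X/def2-TZVP//B3LYP-D3(BJ)/def2-SVP in the gas phase. The two ends of the step stand at a reaction energy of -56.7 kcal/mol in electronic energy between the separate, relaxed molecules of the two sides at M06-2X/def2-TZVP//B3LYP-D3(BJ)/def2-SVP in the gas phase. And for the shift on this one, in electronic energy in the gas phase, the change from B3LYP-D3(BJ)/def2-SVP to M06-2X/def2-TZVP//B3LYP-D3(BJ)/def2-SVP raises the barrier, counted from the separated molecules, by 10.5 kcal/mol.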